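How far can someone get with the barrier and the transition state of this step from the structures alone?

Let us begin with what the forecaster could see, and what it could not. It had the structures, the bonds that change, the level and the medium, and it saw no number of the calculation. Here is the reaction it had in front of it: `Br[C:4]([CH:2]=[CH2:3])=[CH2:1].CCOC(=O)C[CH:8]=[O:7]>>CCOC(=O)C[C@@H:8]1[CH2:3][CH:2]=[C:4](Br)[CH2:1][O:7]1`. The step drawn here, read from left to right, is a hetero-Diels-Alder reaction of a diene with a heterodienophile. Partner A is `[CH2:3]=[CH:2][C:4](=[CH2:1])Br`, which bears C1, C2, C3 and C4, and partner B is `CCOC(=O)C[CH:8]=[O:7]`, which bears O7 and C8.

Now read the drawing. Two bonds form, C3-C8 and C1-O7. The new ring has six members, and going round it you meet O7, C8, C3, C2, C4 and C1. The bromine stays on C4, and the side chain with the ester group stays on C8. C2-C4 rises to a double bond, while C3-C2, C4-C1 and C8-O7 each drop to a single bond.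

The forecaster reasoned that the diene would be the electron-rich partner and that the aldehyde carbonyl would be the electron-poor one. It reasoned that C8 should carry the largest orbital coefficient of the carbonyl and, probably mistakenly, that C3 should be the more nucleophilic end of the diene; with the bromine on C4, that end is more likely C1. The forecaster expected C3-C8 to be well along at the transition state and C1-O7 to stay stretched, since oxygen should be a poor acceptor of a new bond until charge had built up on it. The forecaster judged that these two bonds would make the transition state central. It expected a sluggish step because the carbonyl should be a reluctant partner and because losing carbon-oxygen double-bond character should offset part of the gain in bonding. The forecaster thought the bromine would do little to help.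

Now we can turn to the calculation, beginning with the geometry. The optimised structure has a C3-C8 distance of 2.06 Å at the transition state. The forecast of 2.08 Å for C3-C8 is 0.02 Å longer than the calculated value and counts as a hit. On the oxygen side, the saddle point has a C1-O7 distance of 2.03 Å, and the forecast of 2.45 Å for C1-O7 is 0.42 Å longer than the calculated value. For comparison, the product end of the path has a C3-C8 distance of 1.53 Å at the product end of the path and a C1-O7 distance of 1.41 Å.

How far has the bonding come at this point? The bond orders are of Wiberg's kind, in the IAO basis and the charges are IAO charges, at B3LYP-D3(BJ)/def2-SVP. For the forming bonds, the calculation has a C3-C8 bond order of 0.47 at the transition state and a C1-O7 bond order of 0.36. Among the bonds the partners bring with them, the saddle point has a C2-C4 bond order of 1.40 and a C3-C2 bond order of 1.42. Alongside these stand a C4-C1 bond order of 1.45 and a C8-O7 bond order of 1.44. Measured against the whole path, C3-C8 has made 47% of its change in bond order, and C1-O7 has made 37% of its change in bond order. The two forming bonds have made 42% of their change in bond order on average. The step as a whole has a synchronicity of 0.89 at the transition state. On the look of this structure, the blind forecast that the transition state would be central holds: the transition state is central.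

That leaves the height of the barrier. What follows is electronic energy with zero-point energy at ωB97M-V/def2-TZVP on geometries from B3LYP-D3(BJ)/def2-SVP in the gas phase, with each barrier counted from the separated molecules, wherever nothing else is named. The barrier can be taken apart into what each partner pays and what the pair gets back: the 26.0 kcal/mol of electronic energy to distort partner A, the 15.9 kcal/mol of electronic energy to distort partner B and the electronic interaction energy of -24.2 kcal/mol between them add up to the barrier of 17.7 kcal/mol in electronic energy above the separated molecules at B3LYP-D3(BJ)/def2-SVP in the gas phase. For the energy your question is after, the climb comes out as a barrier that comes to 26.8 kcal/mol above the separated molecules, in electronic energy with zero-point energy at ωB97M-V/def2-TZVP//B3LYP-D3(BJ)/def2-SVP in the gas phase. The blind forecast of 27.0 kcal/mol for the barrier in electronic energy with zero-point energy above the separated molecules at ωB97M-V/def2-TZVP//B3LYP-D3(BJ)/def2-SVP in the gas phase lies 0.2 kcal/mol over the calculated value and counts as a hit.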